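`Fc1cc(F)cc([C@:6]23O[C@H:5]([CH:4]=[CH:9]2)[C:8](C(F)(F)F)=[C:3]3C(F)(F)F)c1>>Fc1cc(F)cc(-[c:6]2o[cH:5][cH:4][cH:9]2)c1.FC(F)(F)[C:8]#[C:3]C(F)(F)F`

`FC(F)(F)[C:8]1=[C:3](C(F)(F)F)[C@@H:6]2O[C@H:5]1[CH:4]=[CH:9]2>>FC(F)(F)[C:8]#[C:3]C(F)(F)F.o1[cH:6][cH:9][cH:4][cH:5]1`

As drawn, from left to right, either reaction is a retro-Diels-Alder loss of an alkyne from a 7-oxanorbornadiene to a furan.

The single change between the two structures is the group on C6: a 3,5-difluorophenyl ring in the 3,5-difluorophenyl member, a hydrogen atom in the hydrogen member. Each reactant is a bicycle built on a six-membered carbon ring, running C3, C6, C9, C4, C5, C8, in which an oxygen atom bridges the opposite atoms C5 and C6. C5 bears a hydrogen atom in both members. The ring holds two double bonds: C9-C4, whose carbons each bear a hydrogen atom, and C8-C3, whose carbons each bear a trifluoromethyl group. Two bonds break, C6-C3 and C5-C8, and no bond forms between atoms that were unbonded. C8-C3 rises to a triple bond, C6-C9 and C4-C5 rise to double bonds, and C9-C4 drops to a single bond. The oxygen atom stays bonded to C5 and C6. The changed group sits directly on C6, an atom that loses a bond; the fluorine atoms of the 3,5-difluorophenyl ring stand further off, on its two meta positions. The five-membered ring of oxygen, C6, C9, C4 and C5 becomes the furan, which is unsubstituted in the hydrogen member and carries the 3,5-difluorophenyl ring on C6 in the 3,5-difluorophenyl member. The second product of both is the alkyne of C8 and C3, with its two trifluoromethyl groups.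

Both members' barriers are counted from the reactant at its lowest located minimum; the level B3LYP-D3(BJ)/def2-SVP and the gas phase apply to every barrier here; gaps of 1.0 kcal/mol or less are left uncalled; the geometries come from B3LYP-D3(BJ)/def2-SVP for both kinds of energy, the harmonic frequencies from the same level; for the free energies every molecule counts as an ideal gas at 1 atm and 298.15 K.

In electronic energy, the 3,5-difluorophenyl member has a barrier of 28.8 kcal/mol and the hydrogen member one of 32.3 kcal/mol, a gap of 3.5 kcal/mol with the 3,5-difluorophenyl member as the lower.

In free energy one finds a barrier of 25.7 kcal/mol for the 3,5-difluorophenyl member and of 29.6 kcal/mol for the hydrogen member; between the two lies a gap of 3.9 kcal/mol, the 3,5-difluorophenyl member being the lower.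

From electronic energy to free energy the 3,5-difluorophenyl member's barrier moves by -3.1 kcal/mol and the hydrogen member's by -2.7 kcal/mol: the gap (the hydrogen member's barrier less the 3,5-difluorophenyl member's) goes from +3.5 kcal/mol to +3.9 kcal/mol and so moves by 0.4 kcal/mol.

Across 202 counted pairs of 157 reactions in this class, a barrier's move has a median size of 3.7 kcal/mol, a gap's move one of 0.2 kcal/mol, and eight of ten gaps move by no more than 0.5 kcal/mol; counted over the 95 pairs whose gap is called in electronic energy: the same order in free energy in 82, the other order in none, too close to call in 13; this pair is one of those counted.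

For a further pair of this class, the gap in free energy is usually found within 0.5 kcal/mol of the gap in electronic energy; against a gap's 0.2 kcal/mol, a barrier's own median move is 3.7 kcal/mol: twice as much or more; what is counted is what the change of the kind of energy does to a pair's gap, not the error of the harmonic treatment.

This pair's own move of the gap, 0.4 kcal/mol, lies within the 0.5 kcal/mol that covers eight cases of ten; and the order stands: the lower barrier is the 3,5-difluorophenyl member's in electronic energy and in free energy.

How often such an estimate holds was counted on some computed cases of the class; for further cases it may hold less often.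

With the geometries unchanged, a better level, ωB97M-V/def2-TZVP, gives electronic barriers of 35.9 kcal/mol for the 3,5-difluorophenyl member and 37.9 kcal/mol for the hydrogen member.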